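In the reactant `N#[C:1][CH-:8][O:9][CH2:6][CH:5]=[CH2:7]` the carbon C8 carries the formal negative charge. It is bonded to the cyano carbon C1 on one side and to the ether oxygen O9 on the other. O9 is joined through the methylene C6 to the vinyl unit made of C5 and the terminal C7.

Which bonds must change to reach `N#[C:1][C@H:8]([CH2:7][CH:5]=[CH2:6])[O-:9]`? C7-C8 forms and C6-O9 breaks. As drawn, the double bond moves from C7-C5 to C5-C6, and the formal charge ends on O9. The reacting atoms C8, O9, C6, C5 and C7 close a ring of five atoms at the transition state.

How high is the saddle point, and what does the word barrier stand for? A convention comes before any value: barriers are counted from the reactant at its lowest located minimum; unless something else is named they are given in electronic energy, in the gas phase, at ωB97M-V/def2-TZVP//B3LYP-D3(BJ)/def2-SVP. On that footing the calculation gives a barrier of 10.2 kcal/mol in electronic energy above the reactant at its lowest located minimum at ωB97M-V/def2-TZVP//B3LYP-D3(BJ)/def2-SVP in the gas phase.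

What does the vibrational ground level add? According to the calculation, going from electronic energy to electronic energy with zero-point energy lowers the barrier by 1.3 kcal/mol.

What happens with the thermal terms? For the same saddle point the calculation gives a barrier of 8.8 kcal/mol in enthalpy above the reactant at its lowest located minimum at ωB97M-V/def2-TZVP//B3LYP-D3(BJ)/def2-SVP in the gas phase.

Where does the free energy stand? With all vibrations treated harmonically, the calculation gives a barrier of 9.1 kcal/mol in free energy (harmonic, 1 atm) above the reactant at its lowest located minimum at ωB97M-V/def2-TZVP//B3LYP-D3(BJ)/def2-SVP in the gas phase.

How are soft vibrations handled? In the treatment after Grimme the entropy of each vibration lies between that of a harmonic oscillator and that of a free rotor, coming closer to the rotor the softer the vibration is, while zero-point energy and enthalpy stay harmonic. With it, the calculation gives a barrier of 8.9 kcal/mol in free energy (low modes after Grimme, 1 atm) above the reactant at its lowest located minimum at ωB97M-V/def2-TZVP//B3LYP-D3(BJ)/def2-SVP in the gas phase.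

What does the standard state do to a step in which one species becomes one species? With the harmonic treatment, going from electronic energy to free energy (harmonic, 1 M) lowers the barrier by 1.1 kcal/mol. With the treatment after Grimme the calculation gives a barrier of 8.9 kcal/mol in free energy (low modes after Grimme, 1 M) above the reactant at its lowest located minimum at ωB97M-V/def2-TZVP//B3LYP-D3(BJ)/def2-SVP in the gas phase.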